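Start with what sits on the reacting atoms as drawn in `O=c1o[cH:6][cH:1][cH:5][cH:4]1.C[Se][CH:2]=[CH2:3]>>C[Se][C@H:2]1[C@H:6]2OC(=O)[C@H:4]([CH:5]=[CH:1]2)[CH2:3]1`. The step drawn here, read from left to right, is a Diels-Alder reaction of a 2-pyrone with an alkene. The pyrone, `O=c1[cH:4][cH:5][cH:1][cH:6]o1`, is a six-membered ring of five carbons and one oxygen, with a carbonyl group on the ring carbon beside that oxygen. C6 carries the ring oxygen and C4 is bonded to the carbonyl carbon; C1 and C5 lie between them, and each of these two carries one hydrogen. The alkene, `[CH2:3]=[CH:2][Se]C`, is methyl vinyl selenide: C2 carries the methylseleno group and one hydrogen, and C3 is a methylene end. Two bonds form, C4-C3 and C6-C2. C1-C6 drops to a single bond, C4-C5 drops to a single bond, C5-C1 rises to a double bond, and C3-C2 drops to a single bond. The product, `C[Se][C@@H:2]1[CH2:3][C@H:4]2[CH:5]=[CH:1][C@@H:6]1OC2=O`, is a bicyclic lactone. C4 and C6 are its bridgeheads, each bearing one hydrogen, and three bridges of two atoms join them: the ring oxygen with the carbonyl carbon, C1 with C5, and C2 with C3. One set of geometries, optimised at B3LYP-D3(BJ)/def2-SVP, serves both levels; the energies are electronic, in the gas phase; reaction energies are differences between the separate, relaxed molecules of the two sides. This step's reaction energy is -25.9 kcal/mol at B3LYP-D3(BJ)/def2-SVP and -19.3 kcal/mol at B3LYP-D3(BJ)/def2-TZVP, a shift of +6.6 kcal/mol. Over 317 counted steps of this class, the median shift is +7.0 kcal/mol and eight of ten fall between +6.2 kcal/mol and +8.4 kcal/mol; this step is among those counted and lies inside that span. With a further step of this class in hand, the reaction energy at B3LYP-D3(BJ)/def2-TZVP is estimated as the one at B3LYP-D3(BJ)/def2-SVP plus 7.0 kcal/mol; 1.4 kcal/mol is the margin, that span's farthest reach from its median; the margin is on the shift between the two levels alone, not on how accurate either level is. This step by the rule: -25.9 kcal/mol plus 7.0 kcal/mol comes to -18.9 kcal/mol; at B3LYP-D3(BJ)/def2-TZVP the calculation gives -19.3 kcal/mol; the difference, 0.4 kcal/mol, is inside the margin. This step's reaction energy is better taken from ωB97M-V/def2-TZVP, which on the same geometries gives -30.2 kcal/mol.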